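To get from one side of `C1CC1[N+:4](=[CH2:1])[O-:9].COC(=O)[C:8]#[N:2]>>COC(=O)[C:8]1=[N:2][CH2:1][N:4](C2CC2)[O:9]1` to the other, two bonds have to be made: C1-N2 and O9-C8. As drawn, C1-N4 drops to a single bond and N2-C8 drops from a triple to a double bond. Take the partners one at a time. In `[CH2:1]=[N+:4]([O-:9])C1CC1` the methylene carbon C1 is double-bonded to N4, and N4 carries a formal plus charge, the cyclopropyl group and O9, which bears a formal minus charge. In `COC(=O)[C:8]#[N:2]` the cyano group has C8 triple-bonded to N2, and C8 carries the ester group. So the new bonds join the two ends of the C1, N4, O9 chain to the two atoms of the cyano group. In `COC(=O)[C:8]1=[N:2][CH2:1][N:4](C2CC2)[O:9]1` C1 is bonded to N2 and N4, O9 to N4 and C8, and C8 keeps its ester group, while N4 keeps the cyclopropyl group. Both formal charges are gone from the drawing. The ring that closes has five atoms, and the three-membered ring of the cyclopropyl group stands outside it.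

As drawn, from left to right, this step is a 1,3-dipolar cycloaddition of a nitrone to a nitrile.

What a chemist planning this step wants from the calculation is plain: how high the climb is and where on the path its top lies. The level is B3LYP-D3(BJ)/def2-SVP in the gas phase and the energies are given in electronic energy, unless something else is named; a barrier is counted from the complex of the two partners. Bond orders are Wiberg bond orders in the IAO basis.

How far apart do C1 and N2 stand, and O9 and C8, at the low end of the climb? At 2% of the stretch of the path in which the bonds change the electronic energy at B3LYP-D3(BJ)/def2-SVP in the gas phase is 5.0 kcal/mol above the complex of the two partners, with C1-N2 at 2.55 Å (bond order 0.07), O9-C8 at 2.42 Å (0.08).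

Where does the transition state lie? The transition state comes at 54% of the stretch of the path in which the bonds change. How far have the bond changes come there? Judged by how far the bond changes have come at the transition state, 41% on average (under 40% early, over 60% late), the transition state is central; the per cent of the stretch says where it lies on the way, which is another measure. And how high does it stand? The climb comes out as a barrier in electronic energy above the complex of the two partners at B3LYP-D3(BJ)/def2-SVP in the gas phase that comes to 17.6 kcal/mol. Next to it stands a barrier in electronic energy above the complex of the two partners at ωB97M-V/def2-TZVP//B3LYP-D3(BJ)/def2-SVP in the gas phase that comes to 18.6 kcal/mol. The path runs in one stage.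

Now C1-N2 and O9-C8 once more, on the descent from the top. At 74% of the stretch of the path in which the bonds change the electronic energy at B3LYP-D3(BJ)/def2-SVP in the gas phase is 10.1 kcal/mol above the complex of the two partners, with C1-N2 at 1.73 Å (bond order 0.74), O9-C8 at 1.69 Å (0.68). At 74% of that stretch the path is not yet at its end: the energy there lies 24.5 kcal/mol above the minimum at the product end of the path. The step as a whole has a -14.4 kcal/mol reaction energy in electronic energy between the minima at the two ends of the path at B3LYP-D3(BJ)/def2-SVP in the gas phase.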